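How close can a forecast made from the structures alone come to the barrier and the transition state of this step?

Let us begin with what the forecaster could see, and what it could not. It saw the structures, the bonds that change, the level of theory and the medium. It saw no energy, no distance and no bond order from the calculation. Here is the reaction as it stood in front of it: `c1coc(/[CH:6]=[CH:5]/[CH:2]=[CH2:3])c1.O=C[C:7](Cl)=[CH2:1]>>O=C[C@:7]1(Cl)[CH2:3][CH:2]=[CH:5][C@@H:6](c2ccco2)[CH2:1]1`.

The step drawn here, read from left to right, is a Diels-Alder reaction.

Now read the two molecules with me. Partner A is `[CH2:3]=[CH:2]/[CH:5]=[CH:6]/c1ccco1`, which bears C2, C3, C5 and C6, and partner B is `[CH2:1]=[C:7](Cl)C=O`, which bears C1 and C7. In partner A, the four carbons run in a chain from C3 through C2 and C5 to C6. C3 is a methylene end, and C6 carries the furyl group. In partner B, C7 carries a chlorine atom and the formyl group, and C1 is the methylene end. Two bonds form, C3-C7 and C6-C1, and these close a six-membered ring. In that ring C2-C5 rises to a double bond, while C3-C2, C5-C6 and C7-C1 each drop to a single bond. The transition state in question is exo, with the formyl group s-cis to the C7-C1 double bond.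

Next, the reasoning. The forecaster reasoned that the furyl group on C6 would raise the occupied orbital of partner A. It thought that reactive density would gather at the remote end of the chain, at C3. The forecaster expected the chlorine and the aldehyde on C7 to make partner B electron poor, and it judged C1 the more electrophilic carbon. The forecaster reasoned that joining C6 to C1 and C3 to C7 was an imperfect electronic match, and it expected that to cost some energy relative to the best pairing. It also expected a cost from the translational and rotational freedom lost in a bimolecular step. The forecaster inferred its barrier from these points.

For the geometry, the forecaster expected C6-C1 to be the more advanced forming bond. It reasoned that C3-C7 would lag because it had to reach a carbon bearing two substituents and involved the less polarized pair. The forecaster expected both forming bonds to remain long with the ring still open. It reasoned that the geometry would stay closer to the separated molecules than to the adduct, and it concluded that the transition state would be early.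

Now let us turn to the calculation, taking one question at a time. How high is the climb? The setting, unless another is named: free energy (harmonic, 1 M), ωB97M-V/def2-TZVP//B3LYP-D3(BJ)/def2-SVP, the gas phase, with a barrier measured from the separated molecules. The path has a single stage. On this path the calculation gives a 30.4 kcal/mol barrier at ωB97M-V/def2-TZVP//B3LYP-D3(BJ)/def2-SVP in the gas phase, in free energy (harmonic, 1 M), above the separated molecules. The blind forecast of 27.0 kcal/mol for the barrier in free energy (harmonic, 1 M) above the separated molecules at ωB97M-V/def2-TZVP//B3LYP-D3(BJ)/def2-SVP in the gas phase was 3.4 kcal/mol too low.

For the whole step, the balance comes to a -26.6 kcal/mol reaction energy at ωB97M-V/def2-TZVP//B3LYP-D3(BJ)/def2-SVP in the gas phase, in free energy (harmonic, 1 M), between the separate, relaxed molecules of the two sides.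

Which pairing of frontier orbitals has the narrower gap? The gap from the HOMO of partner B to the LUMO of partner A at B3LYP-D3(BJ)/def2-SVP, 6.0 eV, is larger than the gap from the HOMO of partner A to the LUMO of partner B at B3LYP-D3(BJ)/def2-SVP, 3.2 eV.

Let us look at the saddle point itself, one forming bond at a time. The optimised structure has a C3-C7 distance of 2.34 Å at the transition state. The forecast of 2.45 Å for C3-C7 was 0.11 Å too long, which counts as a hit. The other forming bond comes out as a C6-C1 distance of 2.11 Å. The forecast of 2.15 Å for C6-C1 was 0.04 Å too long, which counts as a hit. The finished ring has a C3-C7 distance of 1.54 Å at the product end of the path and a C6-C1 distance of 1.55 Å.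

How far have the electrons moved by then? Bond orders are Wiberg bond orders in the IAO basis and charges are IAO charges, at B3LYP-D3(BJ)/def2-SVP. Across the two molecules, partner A has given up 0.14 e of charge at the transition state, and partner B has taken up 0.14 e of charge at the transition state. Along the chain of partner A, the computed structure has a bond order of 1.49 for C3-C2 at the transition state, a bond order of 1.43 for C2-C5 and a bond order of 1.35 for C5-C6. In partner B there is a bond order of 1.40 for C7-C1. Of the forming bonds, C3-C7 stands at 30% of its change in bond order, and C6-C1 stands at 44% of its change in bond order. The two forming bonds have made 37% of their change in bond order on average, and the calculation reports a synchronicity of 0.81 at the transition state.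

Where does that place the saddle point on the path? The blind forecast that the transition state would be early holds: the saddle point is early.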